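In `FC(F)(F)/[C:7]([CH:2]=[CH2:3])=[CH:8]\CCC/[CH:4]=[CH:1]/C(F)(F)F>>FC(F)(F)[C:7]1=[CH:2][CH2:3][C@H:1](C(F)(F)F)[C@H:4]2CCC[C@H:8]12` two bonds have to be made: C3-C1 forms and C8-C4 forms. Nothing breaks outright. C3-C2 drops to a single bond, C7-C8 drops to a single bond, C1-C4 drops to a single bond, and C2-C7 rises to a double bond.

Where do these atoms sit in the open chain? C3 is the methylene end of a vinyl group, and C2 is the other carbon of that group. C2 is joined to C7, which bears a trifluoromethyl group and is double-bonded to C8. So C3, C2, C7 and C8 make up a diene, its two double bonds linked by the single bond C2-C7. The remaining double bond lies between C4 and C1, and C1 bears the second trifluoromethyl group. A chain of three methylene groups ties C4 to C8, so both partners of this ring closure belong to one molecule.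

What does the closure build? In the product, C7, C2, C3, C1, C4 and C8 make a six-membered ring. The three methylene groups, with C4 and C8, make a five-membered ring, and the two rings share the new bond C8-C4. The one double bond left stands between C2 and C7. The product has three stereocentres, at C1, C4 and C8.

What stays untouched? Both trifluoromethyl groups keep their carbons, the methylene chain stays as drawn, and every hydrogen remains on its carbon.

What does it take to reach the saddle point between these two structures?

Energies are electronic, at B3LYP-D3(BJ)/def2-SVP; the barrier is counted from the minimum at the reactant end of the path; each number in a solvent rests on single points at the gas-phase geometries and is set against the gas phase; 0.5 kcal/mol or less counts as about the same. The calculation finds a barrier of 17.1 kcal/mol in the gas phase.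

With the conductor-like model, acetonitrile lowers the barrier by 0.3 kcal/mol; toluene lowers it by 0.2 kcal/mol: both count as about the same as in the gas phase. With SMD, acetonitrile lowers the barrier by 0.5 kcal/mol; toluene lowers it by 0.1 kcal/mol: both count as about the same as in the gas phase. Which of the two continuum models is used, the conductor-like one or SMD, moves the barrier by no more than 0.5 kcal/mol for either solvent.

Charges are IAO charges. The labelled atoms are the diene carbons C3, C2, C7 and C8 and the carbons C4 and C1 of the other double bond; at them C3-C1 forms, C8-C4 forms, C3-C2 drops to a single bond, C7-C8 drops to a single bond, C1-C4 drops to a single bond, and C2-C7 rises to a double bond. Signs aside, the labelled atoms bear about as much charge at the transition state as at the reactant end of the path. Of every 100 steps computed alike whose labelled atoms bear about as much charge, signs aside, at the transition state, acetonitrile in the conductor-like model lowers the barrier in 47, leaves it about the same in 35 and raises it in 18: this step is one of the 35 with about the same barrier; in SMD acetonitrile leaves this step's barrier about the same.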